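Of the two bonds that close the ring in this step, which one moves first? The reaction as drawn is `[CH:7]#[N+:8][CH2-:5].C[C@@H](Cl)[CH:9]=[O:1]>>C[C@@H](Cl)[C@H:9]1[CH:7]=[N:8][CH2:5][O:1]1`. The step drawn here, read from left to right, is a 1,3-dipolar cycloaddition of a nitrile ylide to a carbonyl group. Here partner A is `[CH:7]#[N+:8][CH2-:5]`, which bears C5, C7 and N8, and partner B is `C[C@@H](Cl)[CH:9]=[O:1]`, which bears O1 and C9.

The drawing settles what has to change. Two bonds form, C7-C9 and C5-O1, while C9-O1 drops to a single bond and C7-N8 drops from a triple to a double bond. The product carries a five-membered ring that holds one nitrogen atom and one oxygen atom. In partner A, N8 stands between C7 and C5, with a positive formal charge on N8 and a negative one on C5. In partner B, C9 is the aldehyde carbon, and its neighbouring carbon bears a chlorine atom and a methyl group.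

Does the path pass through an intermediate, or do the new bonds close in a single passage? What do they look like at the saddle point? The path runs in one stage, and the saddle point is early. The optimised saddle point has lengths of 2.08 Å for C7-C9 and 2.54 Å for C5-O1 at the transition state. The closed ring has C7-C9 measuring 1.52 Å at the product end of the path and C5-O1 measuring 1.43 Å.

To follow the change in bonding, by bond order is meant the Wiberg bond order in the IAO basis, at B3LYP-D3(BJ)/def2-SVP. The calculation finds a C7-C9 bond order of 0.39 at the transition state and a C5-O1 bond order of 0.15. C7-C9 has covered 33% of the way to its product bond order, and C5-O1 has covered 13% of the way to its product bond order. Of the bonds already present in the partners, the same structure has a C9-O1 bond order of 1.60 and an N8-C5 bond order of 1.60. Along the path C7-C9 changes before C5-O1.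

Which pairing of frontier orbitals lies closer? The gap from the HOMO of partner B to the LUMO of partner A at B3LYP-D3(BJ)/def2-SVP, 7.0 eV, is larger than the gap from the HOMO of partner A to the LUMO of partner B at B3LYP-D3(BJ)/def2-SVP, 4.4 eV.

What does it cost to bend each partner into shape? Turning to energies, energies are given in electronic energy at ωB97M-V/def2-TZVP//B3LYP-D3(BJ)/def2-SVP in the gas phase and a barrier is counted from the separated molecules, unless something else is named. The electronic distortion energy of partner A at B3LYP-D3(BJ)/def2-SVP in the gas phase, 8.2 kcal/mol, and that of partner B, 8.2 kcal/mol, are about the same. Beside these costs stands an electronic interaction energy of -20.8 kcal/mol between the two distorted partners at the transition state at B3LYP-D3(BJ)/def2-SVP in the gas phase.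

How high, then, is the barrier? In the calculation the step has a -2.5 kcal/mol barrier above the separated molecules, in electronic energy at ωB97M-V/def2-TZVP//B3LYP-D3(BJ)/def2-SVP in the gas phase. The same path shows a 2.7 kcal/mol barrier above the complex of the two partners, in electronic energy at ωB97M-V/def2-TZVP//B3LYP-D3(BJ)/def2-SVP in the gas phase. Counted from the separated molecules this barrier is negative: the two first bind to a complex 5.2 kcal/mol below them, and the saddle point still lies below where they started.

Where does the step end? The computed path closes with a -63.6 kcal/mol reaction energy between the separate, relaxed molecules of the two sides, in electronic energy at ωB97M-V/def2-TZVP//B3LYP-D3(BJ)/def2-SVP in the gas phase.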